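Exam question: for the step `C=[CH:2][C:7](C)(C)[C:9](=O)[NH2:1]>>C[C:7](C)=[C:9]=O.C=[CH:2][NH2:1]`, how high is the barrier, and how far does that number differ from one level of theory to another?

On the left, C7 is a quaternary carbon: it carries two methyl groups, the vinyl group through C2, and the amide carbon C9. C9 bears the carbonyl oxygen and the amino nitrogen N1. On the right, the ketene `C[C:7](C)=[C:9]=O` keeps C7 and C9 with the oxygen and both methyl groups, while `C=[CH:2][NH2:1]` has N1 bonded directly to C2. Read from the drawing, N1-C2 forms, C7-C2 breaks and C9-N1 breaks, and C7-C9 rises to a double bond. The vinyl group and the amino nitrogen thus part from the carbon pair and join each other. At the saddle point the reacting atoms form a ring of four atoms: C7, C9, N1 and C2.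

The saddle point and the minima on both sides of it were optimised at B3LYP-D3(BJ)/def2-SVP, and each further level is a single point on those geometries. Two questions are open. How high is the saddle point above the reactant end, and what energy separates the two ends of the path? And what does each further level give for these numbers?

Throughout, the level is B3LYP-D3(BJ)/def2-SVP in the gas phase and the energies are given in electronic energy, unless something else is named; a barrier is counted from the minimum at the reactant end of the path. The calculation gives the step a barrier in electronic energy above the minimum at the reactant end of the path at B3LYP-D3(BJ)/def2-SVP in the gas phase that comes to 88.9 kcal/mol. Beside this barrier stands a reaction energy of 38.0 kcal/mol in electronic energy between the minima at the two ends of the path at B3LYP-D3(BJ)/def2-SVP in the gas phase.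

Take B3LYP/def2-SVP next. On those geometries the step has a barrier in electronic energy above the minimum at the reactant end of the path at B3LYP/def2-SVP//B3LYP-D3(BJ)/def2-SVP in the gas phase that comes to 88.6 kcal/mol. With it comes a reaction energy of 34.6 kcal/mol in electronic energy between the minima at the two ends of the path at B3LYP/def2-SVP//B3LYP-D3(BJ)/def2-SVP in the gas phase. Set against B3LYP-D3(BJ)/def2-SVP, B3LYP/def2-SVP//B3LYP-D3(BJ)/def2-SVP moves the barrier, counted from the minimum at the reactant end of the path, by 0.3 kcal/mol, which counts as about the same, both in electronic energy in the gas phase.

A different functional and a different basis set come in with ωB97M-V/def2-TZVP. On the same geometries the step now has a barrier in electronic energy above the minimum at the reactant end of the path at ωB97M-V/def2-TZVP//B3LYP-D3(BJ)/def2-SVP in the gas phase that comes to 90.1 kcal/mol. Paired with it is a reaction energy of 39.5 kcal/mol in electronic energy between the minima at the two ends of the path at ωB97M-V/def2-TZVP//B3LYP-D3(BJ)/def2-SVP in the gas phase. Set against B3LYP-D3(BJ)/def2-SVP, ωB97M-V/def2-TZVP//B3LYP-D3(BJ)/def2-SVP raises the barrier, counted from the minimum at the reactant end of the path, by 1.2 kcal/mol, both in electronic energy in the gas phase.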